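`C[C:5]([CH:2]=[CH2:4])=[CH2:3].N#C[C:6]#[CH:8]>>C[C:5]1=[CH:2][CH2:4][CH:8]=[C:6](C#N)[CH2:3]1`

`C[Si](C)(C)[C:5]([CH:2]=[CH2:4])=[CH2:3].N#C[C:6]#[CH:8]>>C[Si](C)(C)[C:5]1=[CH:2][CH2:4][CH:8]=[C:6](C#N)[CH2:3]1`

Read from left to right, both reactions drawn here are of one class: each is a Diels-Alder reaction with an alkyne as the dienophile.

The single change between the two structures is the group on C5 of the diene: a methyl group in the methyl member, a trimethylsilyl group in the trimethylsilyl member. In both members the diene is a chain of four carbons in the order C3, C5, C2, C4, with C5-C3 and C4-C2 as its double bonds and C2-C5 as the single bond between them. The alkyne is the same in both members: C8-C6 is its triple bond, C8 bears a hydrogen and C6 bears the cyano group. Two bonds form in each reaction, C4-C8 and C3-C6, and no bond breaks as drawn. C5-C3 and C4-C2 each drop to a single bond, C2-C5 rises to a double bond, and C8-C6 drops to a double bond. C5, the atom that carries the changed group, forms no new bond to the alkyne; it stands next to C3, one end of the new bond C3-C6. Each product is a cyclohexadiene, a six-membered ring with double bonds at C2-C5 and C8-C6, the cyano group on C6 and the varied group on C5.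

Both kinds of energy rest on the geometries computed at B3LYP-D3(BJ)/def2-SVP, and the harmonic frequencies are computed there too; a barrier means, for both members, the height above the separated molecules; which barrier is the lower is said only for gaps over 1.0 kcal/mol; every barrier below is computed at B3LYP-D3(BJ)/def2-SVP in the gas phase; the zero-point-corrected energy is the electronic energy plus the zero-point energy of the harmonic vibrations.

The barriers in electronic energy are 13.8 kcal/mol for the methyl member and 11.5 kcal/mol for the trimethylsilyl member: the two lie 2.3 kcal/mol apart, and the trimethylsilyl member has the lower barrier.

The methyl member's barrier stands at 14.6 kcal/mol and the trimethylsilyl member's at 12.4 kcal/mol in the zero-point-corrected energy: the two lie 2.2 kcal/mol apart, and the trimethylsilyl member has the lower barrier.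

Going from electronic energy to the zero-point-corrected energy, the barrier of the methyl member moves by +0.8 kcal/mol, that of the trimethylsilyl member by +0.9 kcal/mol; the gap, the trimethylsilyl member's barrier less the methyl member's, goes from -2.3 kcal/mol to -2.2 kcal/mol: a move of 0.1 kcal/mol.

Across 215 counted pairs of 239 reactions in this class, the sizes of the moves have these medians: 1.1 kcal/mol for a barrier, 0.1 kcal/mol for a gap; for eight of ten gaps the move is 0.2 kcal/mol or less; the order that is called in electronic energy, in 138 pairs, stands in the zero-point-corrected energy in 134, is turned round in none and is too close to call in 4; this pair is among those counted.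

With a further pair of the class in view, the estimate of the gap in the zero-point-corrected energy is the gap in electronic energy, to within 0.2 kcal/mol in eight cases of ten; against a gap's 0.1 kcal/mol, a barrier's own median move is 1.1 kcal/mol: twice as much or more; these numbers leave aside how near the harmonic treatment comes to the truth.

The gap of this pair moves by 0.1 kcal/mol, which lies within the 0.2 kcal/mol that covers eight cases of ten; and the order stands: the lower barrier is the trimethylsilyl member's in electronic energy and in the zero-point-corrected energy.

How often such an estimate holds was counted on some computed cases of the class; for further cases it may hold less often.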